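We begin at the reactant end of the path, with the whole change written across the board: `Cl[C:1]#[N+:7][O-:2].C/[N:8]=[CH:9]/CC(F)(F)F>>C[N:8]1[C:1](Cl)=[N:7][O:2][C@@H:9]1CC(F)(F)F`. The step drawn here, read from left to right, is a 1,3-dipolar cycloaddition of a nitrile oxide to an imine.

On the left stand two molecules. In `[O-:2][N+:7]#[C:1]Cl` a chlorine atom is bonded to C1, C1 is triple-bonded to N7, N7 carries the formal positive charge, and O2, bonded to N7, carries the formal negative charge. So C1, N7 and O2 make a chain of three atoms with C1 and O2 at its ends. In `C/[N:8]=[CH:9]/CC(F)(F)F` a methyl group is bonded to N8, N8 is double-bonded to C9, and C9 holds one hydrogen and a methylene group that leads on to a trifluoromethyl group.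

On the right stands `C[N:8]1[C:1](Cl)=[N:7][O:2][C@@H:9]1CC(F)(F)F`, with no formal charges in the drawing. It has a ring of five atoms, running C1, N7, O2, C9, N8 and back to C1. C1 keeps its chlorine and N8 keeps its methyl group, while C9 holds its hydrogen and its methylene group.

Reading across the arrow, two bonds form: C1-N8 and O2-C9. N8-C9 drops to a single bond. C1-N7 is drawn triple on the left and double on the right. O2-N7 is drawn single on both sides.

Now we walk along the path from left to right, and for that we need heights and bond orders on the board. Barriers are counted from the complex of the two partners; unless something else is named they are given in electronic energy, in the gas phase, at B3LYP-D3(BJ)/def2-SVP. For the bonds, charges are IAO charges and bond orders are Wiberg bond orders in the IAO basis.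

The pairs of atoms to watch are C1 with N8 and O2 with C9. At 1% of the stretch of the path in which the bonds change the electronic energy at B3LYP-D3(BJ)/def2-SVP in the gas phase is 6.2 kcal/mol above the complex of the two partners, with C1-N8 at 2.41 Å (bond order 0.07), O2-C9 at 2.72 Å (0.04).

Where does the transition state lie? The transition state lies at 20% of the stretch of the path in which the bonds change.

How high is that saddle point? It has a barrier of 9.8 kcal/mol in electronic energy above the complex of the two partners at B3LYP-D3(BJ)/def2-SVP in the gas phase. Beside it we write a barrier of 12.5 kcal/mol in electronic energy above the complex of the two partners at ωB97M-V/def2-TZVP//B3LYP-D3(BJ)/def2-SVP in the gas phase.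

How far have the bond changes come at this saddle point? Judged by how far the bond changes have come at the transition state, 20% on average (under 40% early, over 60% late), the transition state is early; the per cent of the stretch says where it lies on the way, which is another measure.

Do C1-N8 and O2-C9 change together, or one after the other? Along the path O2-C9 lags behind C1-N8. The path runs in two stages through a single transition state, with no minimum between them.

We go on to the closing part of the stretch and look once again at C1-N8 and O2-C9, the two bonds that complete the ring. At 99% of the stretch of the path in which the bonds change the electronic energy at B3LYP-D3(BJ)/def2-SVP in the gas phase is 34.9 kcal/mol below the complex of the two partners, with C1-N8 at 1.41 Å (bond order 1.04), O2-C9 at 1.46 Å (0.90). At 99% of that stretch the path is not yet at its end: the energy there lies 8.4 kcal/mol above the minimum at the product end of the path. The calculation finds a -43.3 kcal/mol reaction energy in electronic energy between the minima at the two ends of the path at B3LYP-D3(BJ)/def2-SVP in the gas phase.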